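As drawn, the reactant of `C[C:2]1(C)[O:5][C:3]12NC[NH:7]2>>C[C:2]1(C)[NH:7]CN[C:3]1=[O:5]` has two methyl groups on C2 and, on the neighbouring carbon C3, two nitrogens, N7 and an unlabelled one, each carrying one hydrogen. A carbon-nitrogen bond forms, a carbon-nitrogen bond breaks, a carbon-oxygen bond breaks and a carbon-oxygen single bond becomes a double bond: this pattern the step shares with the other members of its class, steps that start from one molecule, all from two public data sets, all recomputed alike. The sorting looks at the changing bonds and at which of them share an atom, at nothing beyond in the molecule; the members hold up to 10 non-hydrogen atoms. In the reactant, C2, C3 and O5 make up a three-membered ring, with O5 bonded to both carbons. C3 belongs to a second ring as well, a four-membered one, in which a methylene group bridges N7 and the unlabelled nitrogen and both nitrogens are bonded to C3. The four bonds of C3 go to C2, O5, N7 and the unlabelled nitrogen, which leaves it without hydrogen, and C2 bears no hydrogen either. In the step, the C2-N7 bond forms and N7-C3 breaks. C2-O5 breaks as well, and C3-O5 rises to a double bond. The product holds one five-membered ring, made of C2, N7, the methylene carbon, the unlabelled nitrogen and C3. In that ring C2 now bears N7 in place of O5, and C3 bears O5 as a carbonyl oxygen.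
Both barriers are electronic energies in the gas phase, counted from the minimum at the reactant end of the path, on geometries from B3LYP-D3(BJ)/def2-SVP. +3.9 kcal/mol: by so much this step's barrier moves from B3LYP-D3(BJ)/def2-SVP, 40.8 kcal/mol, to ωB97M-V/def2-TZVP, 44.7 kcal/mol. In its class, 128 steps computed alike, the same change comes to +1.0 kcal/mol in the median and to between -1.4 kcal/mol and +4.9 kcal/mol in eight of ten: this step lies inside that span. The class moves by +1.0 kcal/mol in the median, by less than its allowance; on a single step the median may help or not; for a next step of this class computed alike, add the class's median to its barrier at B3LYP-D3(BJ)/def2-SVP and allow 3.9 kcal/mol either way for the barrier at ωB97M-V/def2-TZVP: the sum lay that near in eight of ten or more of the steps counted. Taken as it is, this step's barrier at B3LYP-D3(BJ)/def2-SVP misses the one at ωB97M-V/def2-TZVP by 3.9 kcal/mol; the class's median added gives a sum of 41.8 kcal/mol, 2.9 kcal/mol away: within the allowance. The 128 steps counted include this step.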